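The forecaster thought of two polarized molecules the moment it saw the structures. I write the step down: `CC(=O)O[C:3]([CH:5]=[CH2:7])=[CH2:6].C[C:9](C(=O)C(F)(F)F)=[CH2:4]>>CC(=O)O[C:3]1=[CH:5][CH2:7][C@:9](C)(C(=O)C(F)(F)F)[CH2:4][CH2:6]1`. The step drawn here, read from left to right, is a Diels-Alder reaction. Partner A is `[CH2:7]=[CH:5][C:3](=[CH2:6])OC(C)=O`, which bears C3, C5, C6 and C7, and partner B is `[CH2:4]=[C:9](C)C(=O)C(F)(F)F`, which bears C4 and C9.

I read the drawing atom by atom. Partner A is a chain of four carbons, C6, C3, C5 and C7. Its double bonds are C3-C6 and C5-C7. C3 also carries the oxygen of an ester group. C6 and C7 are both methylene ends. Partner B has one carbon-carbon double bond, C9-C4. C4 is a methylene end. C9 carries a methyl group and the trifluoroacetyl group. Every atom of both molecules ends up in the product. Two bonds form: C7-C9 and C6-C4. C5-C3 rises to a double bond. C7-C5 drops to a single bond, C3-C6 drops to a single bond, and C9-C4 drops to a single bond. So the product is a six-membered ring, and C3 and C9 stand three bonds apart whichever way round I count.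

That is all the drawing holds. Now the forecaster's reasoning. The forecaster reasoned that the trifluoromethyl ketone on C9 would be a very strong electron acceptor. It reasoned that the ester oxygen on C3 would push electron density toward C7 and C6, which is mistaken for C7, since resonance from that oxygen reaches only the C6 end of the diene. C4 should then be the electron-poor site. The forecaster expected the methyl group on C9 to offset part of the activation by the ketone. That mix should give the barrier of a well-activated addition that pays a price at C9. Polarized partners should form the two new bonds unequally. The forecaster expected C6-C4 to be the more advanced bond at the unhindered methylene end C4. C7-C9 should stay long, because it would have to form at a carbon already carrying two groups. C9 was thought to be the carbon where negative charge would be best stabilized. The forecaster concluded that the transition state would be central. It guessed a value for the barrier and a value for each of the two lengths.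

I write that forecast down and turn to the calculation. The saddle point has a single imaginary frequency of 467i cm-1. The reacting atoms form a ring of six atoms, in an endo arrangement. I take the two new bonds one at a time. One comes out with a C6-C4 distance of 2.00 Å at the transition state. The forecast of 2.08 Å for C6-C4 is 0.08 Å longer than the calculated value and counts as a hit. The other comes out with a C7-C9 distance of 2.91 Å. The forecast of 2.55 Å for C7-C9 is 0.36 Å shorter than the calculated value. For scale I set the finished ring beside them, with a C6-C4 distance of 1.54 Å at the product end of the path and a C7-C9 distance of 1.58 Å.

Distances are one measure, and I want a second one. Bond orders are Wiberg bond orders in the IAO basis and charges are IAO charges, at B3LYP-D3(BJ)/def2-SVP. How far have the two new bonds come? The optimised structure has a bond order of 0.49 for C6-C4 at the transition state and a bond order of 0.12 for C7-C9. C6-C4 stands at 49% of its change in bond order, and C7-C9 stands at 12% of its change in bond order. On average the two forming bonds stand at 31% of their change in bond order. On the look of the whole saddle point, the blind forecast that the transition state would be central does not hold: the transition state is early.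

Then the sequence. Along the path C7-C9 lags behind C6-C4, and the path runs in two stages through a single transition state, with no minimum between them. I check the imaginary mode as well. C6-C4 makes up 95% of the stretching of the two forming bonds in the imaginary mode, and C7-C9 makes up 5% of the stretching of the two forming bonds in the imaginary mode.

Now the old bonds, the ones that must change. In partner A I find a bond order of 1.23 for C5-C3 at the transition state, a bond order of 1.70 for C7-C5 and a bond order of 1.39 for C3-C6. In partner B I find a bond order of 1.38 for C9-C4.

The frontier orbitals are my next stop. The gap from the HOMO of partner A to the LUMO of partner B at B3LYP-D3(BJ)/def2-SVP, 4.0 eV, is smaller than the gap from the HOMO of partner B to the LUMO of partner A at B3LYP-D3(BJ)/def2-SVP, 6.7 eV. Charge crosses between the molecules as well. Partner A has given up 0.19 e of charge at the transition state, and partner B has taken up 0.19 e of charge at the transition state.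

That leaves the energy. What follows is electronic energy at ωB97M-V/def2-TZVP on geometries from B3LYP-D3(BJ)/def2-SVP in the gas phase, with each barrier counted from the separated molecules, wherever nothing else is named. The whole step carries a -46.7 kcal/mol reaction energy between the separate, relaxed molecules of the two sides, in electronic energy at ωB97M-V/def2-TZVP//B3LYP-D3(BJ)/def2-SVP in the gas phase. I split the climb at the saddle point into its parts. The 14.3 kcal/mol of electronic energy to distort partner A, the 13.1 kcal/mol of electronic energy to distort partner B and the electronic interaction energy of -22.4 kcal/mol between them add up to the barrier of 5.0 kcal/mol in electronic energy above the separated molecules at B3LYP-D3(BJ)/def2-SVP in the gas phase. Last comes the question of level. With the saddle point and the minima on both sides kept as optimised at B3LYP-D3(BJ)/def2-SVP, the barrier in electronic energy above the separated molecules in the gas phase comes to 5.0 kcal/mol at B3LYP-D3(BJ)/def2-SVP, 8.4 kcal/mol at M06-2X/6-31G(d), 3.8 kcal/mol at PBE0-D3(BJ)/def2-SVP, 11.7 kcal/mol at ωB97X-D/6-311+G(d,p) and 13.4 kcal/mol at ωB97M-V/def2-TZVP. The blind forecast of 17.0 kcal/mol for the barrier in electronic energy above the separated molecules at ωB97M-V/def2-TZVP//B3LYP-D3(BJ)/def2-SVP in the gas phase lies 3.6 kcal/mol over the calculated value.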